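Which groups sit at the reacting atoms? In `COC(=O)c1ccc([C@H:9]2[CH:6]=[CH:1][O:7]2)cc1>>COC(=O)c1ccc(/[CH:9]=[CH:6]/[CH:1]=[O:7])cc1`, C9 carries one hydrogen and an aryl ring, and that ring bears a methyl ester group para to C9. C6 and C1 carry one hydrogen each.

The step drawn here, read from left to right, is a four-electron ring opening of a 2H-oxete.

What does the left side hold? Its four-membered ring is made up of C9, C6, C1 and O7, with a double bond between C6 and C1 and with O7 bridging C1 and C9. C9 is the one saturated ring carbon, and it is a stereocentre.

What does the right side hold? It holds an open chain, the unsaturated aldehyde `COC(=O)c1ccc(/[CH:9]=[CH:6]/[CH:1]=[O:7])cc1`, in which C1 is the aldehyde carbon and O7 its carbonyl oxygen. The double bond between C9 and C6 is drawn trans.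

Which bonds change? O7-C9 breaks. C6-C9 rises to a double bond, O7-C1 rises to a double bond, and C1-C6 drops to a single bond.

The barriers told here are electronic energies, all at B3LYP-D3(BJ)/def2-SVP; every barrier is taken from the reactant at its lowest located minimum; the geometries are those optimised in the gas phase, and a solvent model enters by single-point energies on them.

This step's barrier is 17.4 kcal/mol in the gas phase and 16.7 kcal/mol in a conductor-like polarizable continuum model of toluene: a change of -0.7 kcal/mol.

With 318 steps of this class counted, the median shift of the barrier is -0.9 kcal/mol; eight of ten lie between -1.3 kcal/mol and -0.4 kcal/mol; this step is one of the counted; it lies within that span.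

Turning to a further step of this class, take 0.9 kcal/mol off the value in the gas phase, and the result estimates that step's barrier in the conductor-like model of toluene; the margin that goes with the estimate is 0.5 kcal/mol, the farthest that the span runs from its median; the margin is on the shift alone, not on how true the continuum model is; with 0.5 kcal/mol of margin on 0.9 kcal/mol, eight cases of ten share the sign of the shift, while its size runs from -1.3 kcal/mol to -0.4 kcal/mol.

This step's barrier by the rule is 17.4 kcal/mol less 0.9 kcal/mol, which is 16.5 kcal/mol; computed in the conductor-like model of toluene, the barrier is 16.7 kcal/mol, a distance of 0.2 kcal/mol, inside the margin; with nothing taken off the gap would be 0.7 kcal/mol.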